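Which bonds have to be made and broken in `CC[N+:3](=[CH2:5])[O-:4].C[C:6]#[C:8]Br>>CC[N:3]1[CH2:5][C:6](C)=[C:8](Br)[O:4]1`? Two bonds have to form, C5-C6 and O4-C8. Nothing has to break outright, and every atom on the left of the arrow reappears on the right. What else changes in the drawing? C5-N3 drops to a single bond, and C6-C8, a triple bond as drawn, drops to a double bond. N3-O4 is drawn single on both sides of the arrow.

Now look at each partner in turn, as you would at the board. Take the nitrone `[CH2:5]=[N+:3]([O-:4])CC`. C5 is a methylene end, doubly bonded to N3. N3 carries the ethyl group and a formal plus charge, and O4, singly bonded to N3, carries a formal minus charge. You can read C5, N3 and O4 as a chain of three atoms with two ends, C5 and O4.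

What does the other partner offer? The alkyne `C[C:6]#[C:8]Br` has a methyl group on C6 and a bromine on C8, and its two ends are C6 and C8. Which end finds which? The product answers that: C5 meets C6, the carbon with the methyl group, and O4 meets C8, the carbon with the bromine.

What do you have at the end of the arrow? You have `CC[N:3]1[CH2:5][C:6](C)=[C:8](Br)[O:4]1`, a ring of five atoms as drawn, running N3, C5, C6, C8, O4 and back to N3. How many of those ring atoms come from each partner? Three come from the nitrone and two from the alkyne. N3 and O4 are neutral as drawn, and the ring double bond lies between C6 and C8. At the saddle point the reacting atoms form a ring of five atoms.

No structure was relaxed in a solvent: each number there rests on single points at the gas-phase geometries and is set against the gas phase; energies are electronic, at B3LYP-D3(BJ)/def2-SVP, the barrier counted from the complex of the two partners; 0.5 kcal/mol or less counts as about the same. For this step the calculation gives a barrier of 14.4 kcal/mol in the gas phase. Look again at C6, the carbon that carries the methyl group. For acetonitrile, the conductor-like model raises the barrier by 1.7 kcal/mol; SMD raises it by 0.9 kcal/mol. C8 is the carbon that carries the bromine. For toluene, the conductor-like model raises the barrier by 0.9 kcal/mol; SMD raises it by 0.4 kcal/mol: the second counts as about the same as in the gas phase. Acetonitrile leaves the barrier 0.8 kcal/mol above where toluene leaves it, both in the conductor-like model. N3 carries the ethyl group on both sides of the arrow. Charges are IAO charges. The labelled atoms are N3, C5 and O4 of the nitrone and C6 and C8 of the alkyne: C5-C6 and O4-C8 form at them, C5-N3 drops to a single bond and C6-C8 drops to a double bond. At the transition state the labelled atoms bear 0.26 e less charge, signs aside, than at the reactant end of the path. Of every 100 steps computed alike whose labelled atoms bear over 0.10 e less charge, signs aside, at the transition state, acetonitrile in the conductor-like model lowers the barrier in 31, leaves it about the same in 36 and raises it in 33: this step is one of the 33 with the higher barrier; in SMD acetonitrile raises this step's barrier.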